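`C/C(CC#N)=[C:9]1\[CH2:5][C:1](=O)[O:4]1`

Bonds to keep track of: the four ring bonds among C1, C5, C9 and O4 in `C/C(CC#N)=[C:9]1\[CH2:5][C:1](=O)[O:4]1>>CC(CC#N)=[C:9]=[O:4].O=[C:1]=[CH2:5]`. The step drawn here, read from left to right, is a [2+2] cycloreversion of a 4-alkylidene beta-lactone to two ketenes. C5-C9 breaks and C1-O4 breaks. C5-C1 rises to a double bond, and O4-C9 rises to a double bond. Nothing forms between atoms that are apart in the reactant: each bond that changes is drawn already in the four-membered ring, and every bond of that ring changes. The ring holds three carbons and one oxygen. C1 is the carbonyl carbon, double-bonded to an oxygen outside the ring and single-bonded to C5 and O4. C5 is a methylene carbon with two hydrogens, single-bonded to C1 and C9. O4 is the ring oxygen, bonded to C1 and C9, and with C1 it makes up the ester link of the lactone. C9 carries no hydrogen: beyond C5 and O4, its third bond partner is an outer carbon, joined to it by the alkylidene double bond. That outer carbon bears a methyl group and a cyanomethyl group, a methylene joined to a cyano group, and it has no hydrogen of its own. None of these substituent bonds is among the bonds that change, and the same goes for the carbonyl oxygen on C1. Two molecules stand on the right. `[CH2:5]=[C:1]=O` is the unsubstituted ketene: C5, with its two hydrogens, is double-bonded to C1, and C1 now bears two double bonds, the second to its carbonyl oxygen. `CC(=[C:9]=[O:4])CC#N` is the disubstituted ketene: C9 is double-bonded to O4 and to the outer carbon, which still bears the methyl and cyanomethyl groups. B3LYP-D3(BJ)/def2-SVP, gas phase, for energies, geometries and harmonic frequencies alike; in this class one molecule passes through the saddle point, and both barriers count from the reactant at its lowest located minimum. Added here is the change in zero-point energy, the energy that a molecule's vibrations keep even at absolute zero. 48.6 kcal/mol in electronic energy, 45.8 kcal/mol with zero-point energy: a correction of -2.8 kcal/mol. 55 reactions counted for the class: a median correction of -2.8 kcal/mol, four in five between -3.1 kcal/mol and -2.6 kcal/mol. What to try on a further reaction of the class: take off 2.8 kcal/mol, allow a margin of 0.3 kcal/mol; at least four cases in five stayed inside that. Here: 45.8 kcal/mol with the median correction, 45.8 kcal/mol by the calculation: 0.0 kcal/mol apart, inside the margin.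

How often such an estimate holds was counted on some computed cases of the class; for further cases it may hold less often.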